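In `N#Cc1cccc([C:8](=[O:9])[N-:3][N+:4]#[C:5]c2ccccc2)c1>>N#Cc1cccc(-[c:8]2[o:9][c:5](-c3ccccc3)[n:4][n:3]2)c1` one bond has to be made, C5-O9, and three bonds already present change their order: N3-C8, C5-N4 and C8-O9. As drawn, from left to right, this step is a ring closure of an N-acyl nitrile imine to a 1,3,4-oxadiazole.

The reactant is an open chain with a ring at each end. C8 is a carbonyl carbon: it holds O9 through a double bond and N3 through a single bond, and its third bond goes to a benzene ring that carries a cyano group meta to C8. N3 is drawn with a negative formal charge and has two neighbours, C8 and N4. N4 is drawn with a positive formal charge and has a triple bond to C5. C5 has one further substituent, a plain phenyl group, and has no bond to oxygen in the reactant. The chain of atoms therefore runs C8, N3, N4, C5, with O9 on the C8 end. The cyano group and the phenyl group are drawn the same on both sides, and the nitrogen-nitrogen bond stays in place.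

O9 bonds to C5, and C5-O9 forms. C8-O9 drops to a single bond. N3-C8 rises to a double bond. C5-N4 is drawn as a triple bond in the reactant and as a double bond in the product. The product holds a new five-membered ring. N3 and N4 carry no formal charge and no substituent; C8 keeps the cyano-bearing ring, C5 keeps the phenyl group, and O9 now stands between these two carbons.

Barriers from the reactant at its lowest located minimum, in electronic energy, in the gas phase, on geometries optimised at B3LYP-D3(BJ)/def2-SVP. This step's barrier reads 6.9 kcal/mol at B3LYP-D3(BJ)/def2-SVP and 5.4 kcal/mol at ωB97M-V/def2-TZVP, a move by -1.5 kcal/mol. Of its class 49 steps are computed alike: for them that move has a median of -1.4 kcal/mol, and eight of ten lie between -2.2 kcal/mol and -1.3 kcal/mol: this step lies inside that span. For a next step of this class computed alike: add the class's median to the barrier at B3LYP-D3(BJ)/def2-SVP and allow for 0.8 kcal/mol: in eight of ten or more of these steps the sum lay that near the barrier at ωB97M-V/def2-TZVP. This step's own sum, 5.5 kcal/mol, misses its barrier at ωB97M-V/def2-TZVP by 0.1 kcal/mol: within the allowance; with nothing added the two barriers lie 1.5 kcal/mol apart; this step is itself among the 49 steps counted.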